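`Clc1ccc([N:9]=[N+:3]=[N-:7])cc1.CO/[CH:8]=[CH:4]/C`

One chlorine atom moves around a ring, and that is the only change between our two reactions. In the 4-chlorophenyl member the chlorine stands opposite the ring carbon bonded to N9, and in the 2-chlorophenyl member it stands right beside that carbon. Here is the 4-chlorophenyl reaction as drawn: `Clc1ccc([N:9]=[N+:3]=[N-:7])cc1.CO/[CH:8]=[CH:4]/C>>CO[C@@H:8]1[N:9](c2ccc(Cl)cc2)[N:3]=[N:7][C@H:4]1C`. For the 2-chlorophenyl member, swap the first molecule for `[N-]=[N+]=Nc1ccccc1Cl` and leave the partner alone.

What can you read off the drawing? N9 carries the aryl ring and is joined to N3, and N3 is joined to N7. On the other side, C8 carries the methoxy group and C4 carries the methyl group. Two bonds form, N9-C8 and N7-C4, and a ring of five atoms closes. As drawn, C8-C4 drops to a single bond, and so does N9-N3.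

Where does the change sit, then? The aryl group stands directly on N9, an atom that gains a bond, and the chlorine stands on that aryl group. Now you have some questions to put. How high is the barrier in each member? Which new bond has come further at each transition state? Where does each reaction end?

You need one convention for the energies: unless something else is named, an energy here is an electronic energy at ωB97M-V/def2-TZVP on geometries from B3LYP-D3(BJ)/def2-SVP in the gas phase and a barrier is counted from the separated molecules. So what does moving the chlorine do to the barrier? In the calculation, from the 4-chlorophenyl member to the 2-chlorophenyl member the barrier in electronic energy above the separated molecules at ωB97M-V/def2-TZVP//B3LYP-D3(BJ)/def2-SVP in the gas phase goes down by 1.6 kcal/mol, from 19.1 kcal/mol to 17.5 kcal/mol.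

Now look at each transition state, with one note on terms: bond orders are Wiberg bond orders in the IAO basis and charges are IAO charges, at B3LYP-D3(BJ)/def2-SVP. The aryl group stands on N9. The bond to ask about is N9-C8, and its partner is N7-C4. How do the two bonds stand in the 4-chlorophenyl member? N7-C4 is further along than N9-C8 at the transition state of the 4-chlorophenyl member. And with the chlorine beside the ring carbon bonded to N9? There, N7-C4 is further along than N9-C8 at the transition state of the 2-chlorophenyl member.

Where on the path do these structures lie? The transition state is early in both members. Now put the reacting atoms and forming bonds of the two members side by side, and you find that the two members are about the same in the mean share of their change in bond order that the two forming bonds have made, the charge on N9, the charge on N7, the charge on C8, the charge on C4 and the synchronicity, all at the transition state.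

Where does the step end? With the ring closed in both members, the reaction energy in electronic energy between the separate, relaxed molecules of the two sides at ωB97M-V/def2-TZVP//B3LYP-D3(BJ)/def2-SVP in the gas phase for the 2-chlorophenyl member, -35.5 kcal/mol, is lower than that for the 4-chlorophenyl member, -34.2 kcal/mol.

One last comparison of the two barriers is for you to weigh against the one you saw above: the barrier in electronic energy above the separated molecules at B3LYP-D3(BJ)/def2-SVP in the gas phase for the 4-chlorophenyl member, 12.2 kcal/mol, and that for the 2-chlorophenyl member, 11.6 kcal/mol, are about the same.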